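The one bond to make in `[cH:4]1[c:3](-c2cnn(c2)C)c(-c2cc(Nc3ccc(-n4nc(C)nc4)cc3)ncc2)no1.F[C:5](F)F>>[C@H:4]1([C:5](F)(F)F)[C:3](c2cn(nc2)C)C(c2cc(Nc3ccc(-n4nc(nc4)C)cc3)ncc2)=NO1` is C4-C5, and nothing in the drawing has to break. C4-C3 is part of the five-membered ring of the substrate, and it becomes a single bond. Next I look at what stands around the reacting atoms. C4 carries one hydrogen and is bonded to the ring oxygen. C3 carries a pyrazole ring with a methyl group on one nitrogen. The third ring carbon, bonded to C3 and to the ring nitrogen, carries a pyridine ring. C5 is the carbon of the trifluoromethyl radical, with its three fluorines. In the product, C4 has hydrogen, oxygen, C3 and C5 around it, and C3 is drawn as the radical carbon.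

As drawn, the step is an attack of a small carbon radical on a carbon of a five-membered aromatic ring.

I have two questions about the structure at the top of the climb. How close are C4 and C5 there, and how much has the ring bond stretched? The transition state has C4-C5 at 2.25 Å in the transition structure, with a C4-C3 distance of 1.38 Å at the transition state. For comparison, the two sides of the step have C4-C3 of length 1.35 Å at the path's start and a C4-C3 distance of 1.49 Å at the product end of the path. The new bond stands at a C4-C5 distance of 1.54 Å at the end of the path.

How high is the climb, and where does the step finish? One word on the energies: the measure is gas-phase electronic energy, from the separated molecules. Both energies and geometries were taken from OrbMol v2, a neural network potential. The calculation puts the climb at a barrier of 2.0 kcal/mol. The whole step comes out with a reaction energy of -32.5 kcal/mol between the isolated, relaxed molecules of both sides. A single starting conformer underlies the barrier. The potential approximates ωB97M-V in def2-TZVPD. The energy of the separated reactants was raised by four tenths of a kcal/mol, a shift fitted to DFT on related steps.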